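`c1coc(/[CH:8]=[CH:9]/[CH:2]=[CH2:4])c1.C1COC([CH:3]=[O:7])O1`

Both reactions use the same aldehyde, `[O:7]=[CH:3]C1OCCO1`, with its carbonyl carbon C3 and carbonyl oxygen O7, and both use a chain of four carbons, C8, C9, C2 and C4, with two double bonds and a methylene end at C4. Drawn for the 2-furyl member, the reaction is `c1coc(/[CH:8]=[CH:9]/[CH:2]=[CH2:4])c1.C1COC([CH:3]=[O:7])O1>>c1coc([C@@H:8]2[CH:9]=[CH:2][CH2:4][O:7][C@@H:3]2C2OCCO2)c1`. Two bonds form, C8-C3 and C4-O7, and a six-membered ring closes that holds C8, C9, C2, C4, O7 and C3. C9-C2 rises to a double bond, and C8-C9, C2-C4 and C3-O7 each drop to a single bond.

What differs is the group on C8: 2-furyl in `[CH2:4]=[CH:2]/[CH:9]=[CH:8]/c1ccco1`, methoxymethyl in `[CH2:4]=[CH:2]/[CH:9]=[CH:8]/COC`. C8 is itself an atom that gains a bond, the new one to C3. Two things stay open. How high is the barrier in each member? And what does each transition state look like?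

Start with the barrier. The level is ωB97M-V/def2-TZVP//B3LYP-D3(BJ)/def2-SVP in the gas phase, the energies are given in electronic energy and a barrier is counted from the separated molecules, unless something else is named. Going from the 2-furyl member to the methoxymethyl member lowers the barrier in electronic energy above the separated molecules at ωB97M-V/def2-TZVP//B3LYP-D3(BJ)/def2-SVP in the gas phase by 1.2 kcal/mol, from 20.8 kcal/mol to 19.6 kcal/mol.

Now the transition states. The 2-furyl member has an endo one, with a ring of six reacting atoms, and the methoxymethyl member has an endo one with a ring of six reacting atoms as well. The group stands on C8. The next bond to ask about is C8-C3, the new bond at that very atom. Bond orders are Wiberg bond orders in the IAO basis and charges are IAO charges, at B3LYP-D3(BJ)/def2-SVP. How do the two members compare at this bond and in the charges on the reacting atoms? The two members are about the same in the share of its change in bond order that C8-C3 has made, the charge on C8, the charge on C4, the charge on C3 and the charge on O7, all at the transition state.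

That leaves C4-O7, the new bond at the other end of the chain, where the aldehyde oxygen meets the methylene end. How far has it come in each member? The share of its change in bond order that C4-O7 has made at the transition state of the 2-furyl member, 43%, is larger than that at the transition state of the methoxymethyl member, 37%.

Where on the path does the saddle point stand? The transition state is central in both members.

Where does the step end, once the ring has closed? The reaction energy in electronic energy between the separate, relaxed molecules of the two sides at ωB97M-V/def2-TZVP//B3LYP-D3(BJ)/def2-SVP in the gas phase for the 2-furyl member, -24.5 kcal/mol, is higher than that for the methoxymethyl member, -29.3 kcal/mol.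

And how do the barriers stand with the method that gave the geometries? The barrier in electronic energy above the separated molecules at B3LYP-D3(BJ)/def2-SVP in the gas phase for the 2-furyl member, 15.8 kcal/mol, is higher than that for the methoxymethyl member, 12.8 kcal/mol.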